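`C[C@@H:2]1[CH:8]=[C:3](C(F)(F)F)[CH2:6][O:4][C:1]1=O>>C/[CH:2]=[CH:8]\[C:3](C(F)(F)F)=[CH2:6].O=[C:1]=[O:4]`

`CC(=O)[C:3]1=[CH:8][C@H:2](C)[C:1](=O)[O:4][CH2:6]1>>CC(=O)[C:3](/[CH:8]=[CH:2]\C)=[CH2:6].O=[C:1]=[O:4]`

Taken from left to right as drawn, each of the two reactions is a retro-hetero-Diels-Alder loss of carbon dioxide from a 3,6-dihydro-2-pyranone to a diene.

The single change between the two structures is the group on C3: the trifluoromethyl member carries a trifluoromethyl group there, the acetyl member an acetyl group. On the left-hand side of each reaction stands one molecule, a six-membered ring of five carbons and one oxygen, with a methyl group on one ring carbon and a carbonyl group on another. On the right-hand side stand two molecules, an open-chain diene and carbon dioxide. For both members, C2-C1 and C6-O4 break, and the ring is gone. C1 and O4 are now part of the carbon dioxide, with the carbonyl oxygen of C1 as its second oxygen, and O4-C1 rises to a double bond. In the diene, C2-C8 rises to a double bond and C3-C6 rises to a double bond, while C8-C3 drops to a single bond. The diene chain runs C2, C8, C3, C6, with the methyl group on C2 and a methylene end at C6. The changed group sits on C3 on both sides, directly on an atom whose bonds change, and next to C6, an atom of the broken C6-O4 bond. In the diene, C3 is an inner carbon of the chain.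

Only the level changes; the reaction energies stay electronic and in the gas phase; reactants and products keep the structures optimised at B3LYP-D3(BJ)/def2-SVP, at whichever level their energy is computed; lower means more negative or less positive, and a lower member is named only where the two differ by more than 1.0 kcal/mol; either member's reaction energy is a difference between the separate, relaxed molecules of the two sides: right-hand side less left-hand side.

At B3LYP-D3(BJ)/def2-SVP the reaction energy of the trifluoromethyl member is 3.4 kcal/mol and that of the acetyl member 6.0 kcal/mol, so that the trifluoromethyl member lies 2.6 kcal/mol lower.

For the reaction energy at B3LYP-D3(BJ)/def2-TZVP the calculation returns -3.5 kcal/mol for the trifluoromethyl member and -0.7 kcal/mol for the acetyl member, so that the trifluoromethyl member lies 2.8 kcal/mol lower.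

Run the acetyl member's reaction forwards and the trifluoromethyl member's backwards, on paper: the energy of that exchange is the acetyl member's reaction energy less the trifluoromethyl member's.

As the level changes, the trifluoromethyl member's reaction energy shifts by -6.9 kcal/mol, the acetyl member's by -6.7 kcal/mol; with its sign, the difference is +2.6 kcal/mol before and +2.8 kcal/mol after the change, 0.2 kcal/mol apart.

Within the class (388 counted pairs from 307 reactions), one reaction energy shifts by 6.6 kcal/mol and a pair's difference by 0.3 kcal/mol (median sizes); in eight pairs out of ten the difference changes by 0.8 kcal/mol at most; for the 286 pairs that can be ranked at B3LYP-D3(BJ)/def2-SVP, the ranking at B3LYP-D3(BJ)/def2-TZVP is the same in 260, reversed in none and too close to call in 26; the pairs counted for the class include this pair.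

If a pair is a new one of this class, estimate the difference at B3LYP-D3(BJ)/def2-TZVP by the one at B3LYP-D3(BJ)/def2-SVP; eight times out of ten the two lie within 0.8 kcal/mol; the ranking is kept in 260 of 286 ranked pairs; single reaction energies are shifted at least twice as much, 6.6 kcal/mol against 0.3 kcal/mol in the median; agreement between the two settings is counted; the accuracy of either level is a separate matter.

For this pair the rule is off by 0.2 kcal/mol, a miss within the 0.8 kcal/mol that covers eight pairs in ten; at B3LYP-D3(BJ)/def2-SVP as at B3LYP-D3(BJ)/def2-TZVP, the lower reaction energy belongs to the trifluoromethyl member.

How often such an estimate holds was counted on some computed cases of the class; for further cases it may hold less often.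

On the same geometries ωB97M-V/def2-TZVP gives reaction energies of +2.3 kcal/mol for the trifluoromethyl member and +5.0 kcal/mol for the acetyl member. Whether each step is uphill or downhill therefore depends on the level.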